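The forecaster has the drawing of the step, the bonds that change, the level and the medium. What it lacks is every number of the calculation: no energy, no distance, no bond order. Let us put the same drawing on the board: `Cc1ccc([Si:3](C)(C)[CH2:5][C:9]#[N:1])cc1>>Cc1ccc([Si:3](C)(C)[N:1]=[C:9]=[CH2:5])cc1`. The step drawn here, read from left to right, is a 1,3 shift of silicon from carbon to nitrogen in alpha-silyl nitriles.

Let us read it slowly, from left to right. On the left, Si3 carries two methyl groups, a para-methylphenyl ring and the methylene carbon C5. C5 is joined to C9, the carbon of the cyano group, and C9 ends in N1. On the right, Si3 has the same two methyl groups and the same ring, and its fourth bond now goes to N1. We can read off two changes at silicon: Si3-C5 breaks and Si3-N1 forms. The chain between them is redrawn as well. C5-C9 is single on the left and double on the right, and C9-N1 is triple on the left and double on the right.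

Next we follow the reasoning of the forecaster, before we look at anything computed. The forecaster pictured silicon reaching across the cyano group and bridging C5 and N1 at once. It reasoned that silicon would readily expand its coordination to take up partial bonds to both ends. It expected the angle at silicon to contract sharply and the nitrile to bend. The forecaster concluded that this bending should set the height of the barrier.

Two distances should then describe the transition state. It expected Si3-C5 to be stretched well past its normal length. It expected Si3-N1 to be still long and yet the shorter of the two, since silicon-nitrogen bonds should be intrinsically shorter than silicon-carbon bonds. The forecaster thought the step should be close to thermoneutral and the bridging symmetric. It concluded that the transition state should be central.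

Now we turn to the calculation, and we settle our terms. What follows is electronic energy at ωB97M-V/def2-TZVP on geometries from B3LYP-D3(BJ)/def2-SVP in the gas phase, with each barrier counted from the reactant at its lowest located minimum, wherever nothing else is named. How high is the climb? The calculation locates the saddle point at the top of a barrier that comes to 52.3 kcal/mol in electronic energy above the reactant at its lowest located minimum at ωB97M-V/def2-TZVP//B3LYP-D3(BJ)/def2-SVP in the gas phase. The blind forecast of 36.0 kcal/mol for the barrier in electronic energy above the reactant at its lowest located minimum at ωB97M-V/def2-TZVP//B3LYP-D3(BJ)/def2-SVP in the gas phase proved 16.3 kcal/mol too low. Between the two ends of the step stands a reaction energy that comes to 9.3 kcal/mol in electronic energy between the reactant and the product, each at its lowest located minimum at ωB97M-V/def2-TZVP//B3LYP-D3(BJ)/def2-SVP in the gas phase. At this level the step runs further uphill than the forecaster's guess of close to thermoneutral. The path runs in one stage.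

Next come the two distances on the board, and we start with the new bond. The saddle point has Si3-N1 at 2.35 Å at the transition state. The forecast of 2.05 Å for Si3-N1 proved 0.30 Å too short. The finished bond appears as Si3-N1 at 1.77 Å at the product end of the path.

Let us now take the bond that breaks. In the reactant we begin with Si3-C5 at 1.93 Å at the reactant end of the path. The saddle point then has Si3-C5 at 2.44 Å at the transition state. The forecast of 2.30 Å for Si3-C5 proved 0.14 Å too short, which counts as a hit.

What motion carries the molecule across the saddle point? The optimised structure there has a single imaginary frequency of 359i cm-1. Of the stretching of the two forming and breaking bonds in the imaginary mode, Si3-N1 makes up 58%.

Distances are one measure, and we want a second one, so we fix its meaning. By bond order is meant the Wiberg bond order in the IAO basis, by charge the IAO charge, at B3LYP-D3(BJ)/def2-SVP. The two bonds at silicon show Si3-N1 with a bond order of 0.18 at the transition state and Si3-C5 with a bond order of 0.23. Along the chain we find C5-C9 with a bond order of 1.30 and C9-N1 with a bond order of 2.37.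

The charges come next, each atom at both points of the path. On the migrating atom we note 1.11 e on Si3 at the reactant end of the path and 1.24 e on Si3 at the transition state. At the nitrogen end we note -0.27 e on N1 at the reactant end of the path and -0.38 e on N1 at the transition state. At the carbon end we note -0.56 e on C5 at the reactant end of the path and -0.56 e on C5 at the transition state.

How far has each bond come at the saddle point? Si3-N1 stands at 21% of its change in bond order. Si3-C5 stands at 73% of its change in bond order. At the transition state, Si3-C5 is further along than Si3-N1, and along the path Si3-C5 changes before Si3-N1. On average the two forming and breaking bonds stand at 47% of their change in bond order at the transition state. The calculation also gives a synchronicity of 0.44 at the transition state. The blind forecast that the transition state would be central holds: the transition state is central.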